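Question: for the rearrangement `C[Si](C)(C)C/[CH:5]=[CH:2]/[O:1][CH2:7][CH:8]=[CH2:6]>>C[Si](C)(C)C[C@@H:5]([CH2:6][CH:8]=[CH2:7])[CH:2]=[O:1]`, say which bonds change, follow the reaction along its computed path, locate the transition state and give the barrier.

The reacting atoms form a ring of six at the transition state: O1, C2, C5, C6, C8 and C7, and the shape of this ring is a chair. In the reactant `C[Si](C)(C)C/[CH:5]=[CH:2]/[O:1][CH2:7][CH:8]=[CH2:6]` five of the six links of this ring are already bonds. O1 is bonded to C2 on one side and to the methylene carbon C7 on the other. C2 is doubly bonded to C5, and C5 carries the methylene group that holds the trimethylsilyl group. C7 is singly bonded to C8, and C8 is doubly bonded to the terminal carbon C6. The open link of the ring lies between C5 and C6.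

The product `C[Si](C)(C)C[C@@H:5]([CH2:6][CH:8]=[CH2:7])[CH:2]=[O:1]` tells what has to happen. C5-C6 forms. O1-C7 breaks. C2-O1 rises to a double bond, which gives the aldehyde group. C7-C8 rises to a double bond, which gives a new terminal alkene. C5-C2 drops to a single bond, and C8-C6 drops to a single bond as well. C5 ends as a stereocentre with four different neighbours.

Three things are open. Do the bond changes come in one go, or is there a pause between them? Where on the path does the transition state lie, and how do the forming and the breaking bond stand there? How high is the barrier?

Two conventions come in ahead of the numbers. In what follows, by bond order is meant the Wiberg bond order in the IAO basis, by charge the IAO charge. For the energies, barriers are counted from the minimum at the reactant end of the path; unless something else is named they are given in electronic energy, in the gas phase, at B3LYP-D3(BJ)/def2-SVP.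

The path starts at the reactant end, and the thing to look at there is the gap between C5 and C6 beside the length of the ether bond. In the calculation, 3% into the stretch of the path in which the bonds change, the electronic energy at B3LYP-D3(BJ)/def2-SVP in the gas phase stands at 11.8 kcal/mol above the minimum at the reactant end of the path; C5-C6 is 2.66 Å long (bond order 0.05), O1-C7 is 1.47 Å long (0.88).

What is the course of the changes from here on? The computed bond orders say that along the path the bonds change in one stage.

Next comes the top of the path. Where is it? On the computed path the transition state lies at 39% of the stretch of the path in which the bonds change, and judged by how far the bond changes have come, the transition state is central. As for the two sigma bonds at that point, O1-C7 is further along than C5-C6 at the transition state. Each of them has its own midpoint: O1-C7 is half changed at 37% of the stretch of the path in which the bonds change, and C5-C6 is half changed at 55% of that stretch.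

On the product side, the thing to look at is what remains between O1 and C7 and how close C5 and C6 have come. The calculation finds that 75% into the stretch of the path in which the bonds change, the electronic energy at B3LYP-D3(BJ)/def2-SVP in the gas phase stands at 10.9 kcal/mol above the minimum at the reactant end of the path; C5-C6 is 1.95 Å long (bond order 0.72), O1-C7 is 2.31 Å long (0.09).

The height of the top remains. The path itself has a barrier in electronic energy above the minimum at the reactant end of the path at B3LYP-D3(BJ)/def2-SVP in the gas phase that comes to 24.1 kcal/mol. A single-point energy on the same geometries yields a barrier in electronic energy above the minimum at the reactant end of the path at ωB97M-V/def2-TZVP//B3LYP-D3(BJ)/def2-SVP in the gas phase that comes to 29.5 kcal/mol.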